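`CC(C)O/[CH:9]=[CH:6]/[O:7][CH2:2][CH:5]=[CH2:8]`

C9-C8 forms and O7-C2 breaks in the same step, and these two bonds are the whole of the change in what is connected to what. Read along its chain, the reactant `CC(C)O/[CH:9]=[CH:6]/[O:7][CH2:2][CH:5]=[CH2:8]` runs from the isopropoxy group to C9, which is double-bonded to C6. C6 carries O7, O7 carries the methylene carbon C2, C2 is joined to C5, and C5 is double-bonded to the methylene end C8. As drawn, the isopropoxy oxygen and O7 stand on opposite sides of the double bond between C9 and C6. The isopropoxy group is the one substituent on this chain: C9, C6 and C5 each bear one hydrogen, and C2 and C8 each bear two. The reacting atoms are C9, C6, O7, C2, C5 and C8, and at the transition state they make a ring of six atoms with a chair shape.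

The remaining bonds of that ring change their order. C6-O7 rises to a double bond, and C2-C5 rises to a double bond. C9-C6 drops to a single bond, and C5-C8 drops to a single bond.

The product `CC(C)O[C@@H:9]([CH2:8][CH:5]=[CH2:2])[CH:6]=[O:7]` is an aldehyde: C6 keeps its hydrogen and now has O7 as its carbonyl oxygen. C9 stands next to the aldehyde carbon and holds the isopropoxy group, one hydrogen, C6 and C8. It is a stereocentre, drawn as a single enantiomer. The isopropoxy group stays on C9, with its own bonds untouched. C8 is now a methylene link between C9 and C5, and C2 has become the methylene end of a new double bond to C5. The three-carbon unit has thus moved from oxygen to carbon, and it is attached through its other end.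

For this reaction's class there is a card, counted over 53 reactions that we computed ourselves; as drawn, each is a Claisen-type [3,3]-sigmatropic rearrangement of an allyl vinyl or allyl aryl ether, sulfide or amine, and each has a path that joins its two ends; all of them are computed here along the path that passes through a chair-shaped saddle point, start from a 1-substituted allyl vinyl ether, and vary in the (E) group on the end carbon of the vinyl part. Energies are electronic energies at ωB97M-V/def2-TZVP//B3LYP-D3(BJ)/def2-SVP in the gas phase; a barrier counts from the minimum at the reactant end of the path. The card's median barrier is 30.5 kcal/mol, and eight of ten of its barriers lie between 28.3 kcal/mol and 32.2 kcal/mol. The card's test on itself: each member is left out in turn and given the median of the others; the mean absolute error is 1.0 kcal/mol, and 79% of the estimates lie within two kcal/mol. Left out in its turn, this reaction is given 30.5 kcal/mol. The calculation gives a barrier of 28.6 kcal/mol. Among the card's barriers this one lies inside the span that holds eight of ten. At 1.9 kcal/mol too high, the estimate's miss is larger than the card's mean error of 1.0 kcal/mol. At the saddle point, C9-C8 measures 2.35 Å to 2.40 Å in eight of ten of the card's reactions, 2.36 Å by the card's estimate and 2.39 Å in the calculation; O7-C2 measures 1.92 Å to 1.98 Å in eight of ten of the card's reactions, 1.95 Å by the card's estimate and 1.97 Å in the calculation. By how far its bonds have changed, this is a central transition state.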